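`c1(CCCC)[n+]([O-:9])c2c(nc1Oc1ccc(-c3ccccc3-c3n[nH]nn3)cc1)c(c(cc2)N)C([O-])=O.[CH3:4][Br:2]`

The case discussed in this section turns on two labelled bonds, O9-C4 and C4-Br2, in the reaction `c1(CCCC)[n+]([O-:9])c2c(nc1Oc1ccc(-c3ccccc3-c3n[nH]nn3)cc1)c(c(cc2)N)C([O-])=O.[CH3:4][Br:2]>>c1cc(Oc2nc3c(c(N)ccc3[n+]([O:9][CH3:4])c2CCCC)C(=O)[O-])ccc1-c1ccccc1-c1nn[nH]n1.[Br-:2]`. O9-C4 forms and C4-Br2 breaks. In the reactants, O9 is the oxygen with a formal negative charge, bonded to a ring nitrogen with a formal positive charge, and C4 is the methyl carbon of the bromomethane, bonded to Br2. In the products, O9 carries the methyl group, the ring nitrogen keeps its positive charge, and Br2 is bromide.

The step is an SN2 attack on an alkyl halide by an anion.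

Two questions are open for this step. How high is its barrier, and how does that figure depend on the kind of energy quoted and on the zero from which it is counted?

For the figures that follow, numbers mean gas-phase electronic energy, counted from the separate molecules, if nothing else is said. Both energies and geometries were computed with OrbMol v2 (a neural network potential). In the calculation the step has an 18.5 kcal/mol barrier above the separate molecules, in electronic energy. The path was followed from a single starting conformer.

The next question concerns the kind of energy. The comparison for this case runs from electronic energy directly to free energy, with the low modes treated after Grimme. That treatment places each vibration between an oscillator and a free rotor, the softer the vibration the nearer to the rotor. On that treatment, free energy (low modes after Grimme, at 298 K and 1 atm) in place of electronic energy lifts the barrier counted from the isolated molecules by 13.3 kcal/mol. The step then has a 31.8 kcal/mol barrier above the separate molecules, in free energy.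

The remaining question concerns the zero. From where is the barrier counted? The reactant side of this step can be taken as two separate molecules or as the two partners held together in one minimum. The electronic barrier is 6.0 kcal/mol higher from the two partners' complex than from the separate molecules. Written out, the step has a 24.5 kcal/mol barrier above the two partners' complex, in electronic energy. The free-energy counterpart of that number is a 27.4 kcal/mol barrier above the complex of both partners, in free energy. The potential stands in for ωB97M-V with def2-TZVPD.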